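`C[C:7]#[N+:6][CH2-:4].COC(=O)C[C:1](C)=[CH2:3]>>COC(=O)C[C@@:1]1(C)[CH2:4][N:6]=[C:7](C)[CH2:3]1`

`C[C:7]#[N+:6][CH2-:4].C[C:1](Oc1ccccc1)=[CH2:3]>>C[C:7]1=[N:6][CH2:4][C@:1](C)(Oc2ccccc2)[CH2:3]1`

Read from left to right, both reactions drawn here are of one class: each is a 1,3-dipolar cycloaddition of a nitrile ylide to an alkene.

One change separates the two structures: the group on C1 of the alkene, which is (methoxycarbonyl)methyl in the (methoxycarbonyl)methyl member and phenoxy in the phenoxy member. The ylide is the same molecule in both. It has a methyl group on C7, a triple bond from C7 to N6, a formal plus charge on N6, and a formal minus charge on C4, a methylene end. Each alkene has C3 as its methylene end, and C1 carries a methyl group plus the varied group. Two bonds form in both reactions, C7-C3 and C4-C1, and none is drawn as breaking. C3-C1 drops to a single bond, and the carbon-nitrogen triple bond of the ylide becomes a double bond. The varied group sits directly on C1, an atom that gains a bond. The (methoxycarbonyl)methyl member ties it to C1 through a methylene carbon carrying the ester group; the phenoxy member ties it through an oxygen carrying the benzene ring. Each product is a five-membered ring of C1, C4, N6, C7 and C3, with C1 now a quaternary carbon bearing the methyl group and the varied group.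

Either member's barrier starts from the separated molecules; every barrier below is computed at B3LYP-D3(BJ)/def2-SVP in the gas phase; both kinds of energy are computed on one set of geometries, optimised at B3LYP-D3(BJ)/def2-SVP, with the harmonic frequencies from there; at 1.0 kcal/mol or less a gap counts as too close to call; to get the zero-point-corrected energy, the harmonic vibrations' zero-point energy is added to the electronic energy.

The barriers in electronic energy are 5.1 kcal/mol for the (methoxycarbonyl)methyl member and 7.3 kcal/mol for the phenoxy member, a gap of 2.2 kcal/mol with the (methoxycarbonyl)methyl member as the lower.

The (methoxycarbonyl)methyl member comes to a barrier of 6.1 kcal/mol in the zero-point-corrected energy, the phenoxy member to one of 8.2 kcal/mol: the (methoxycarbonyl)methyl member has the lower barrier, by 2.1 kcal/mol.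

The (methoxycarbonyl)methyl member's barrier moves by +1.0 kcal/mol from electronic energy to the zero-point-corrected energy, the phenoxy member's by +0.9 kcal/mol; the gap, the phenoxy member's barrier less the (methoxycarbonyl)methyl member's, goes from +2.2 kcal/mol to +2.1 kcal/mol: a move of 0.1 kcal/mol.

Across 35 counted pairs of 53 reactions in this class, a barrier's move has a median size of 1.3 kcal/mol, a gap's move one of 0.1 kcal/mol, and eight of ten gaps move by no more than 0.3 kcal/mol; where the gap is called in electronic energy, in 23 pairs, the order holds in the zero-point-corrected energy in 23, turns in none and is too close to call in none; the count takes in this pair too.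

Turning to a further pair of the class, the gap in the zero-point-corrected energy is usually found within 0.3 kcal/mol of the gap in electronic energy; a single barrier is another matter: its median move, 1.3 kcal/mol, is at least twice the gap's, 0.1 kcal/mol; how true the harmonic treatment is lies outside these numbers.

This pair's gap moves by 0.1 kcal/mol, within the allowance of 0.3 kcal/mol; the (methoxycarbonyl)methyl member has the lower barrier in electronic energy and in the zero-point-corrected energy alike: the order holds.

How often such an estimate holds was counted on some computed cases of the class; for further cases it may hold less often.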